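What does swapping the side group on the alkyne do to the barrier of this nitrone cycloaddition?

Start with the drawing. The reaction of the (methoxycarbonyl)methyl member is `C1C[N+:4]([O-:7])=[CH:9]C1.COC(=O)CC[C:8]#[CH:6]>>COC(=O)CC[C:8]1=[CH:6][C@H:9]2CCC[N:4]2[O:7]1`. The cyclic nitrone `C1C[N+:4]([O-:7])=[CH:9]C1` offers O7 and C9 as its two ends, with N4 between them, and the alkyne offers C8 and C6. C6 carries a hydrogen. C8 carries a methylene in both members, and the change sits on that methylene: the (methoxycarbonyl)methyl group in one alkyne, the 1,3-dioxolan-2-yl group in the other, `C1COC(C[C:8]#[CH:6])O1`. The varied group stands on no reacting atom, but on a neighbour of C8. Two bonds form, C9-C6 and O7-C8, and the reacting atoms make a ring of five atoms at the transition state.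

From the structures one would expect neither group to be conjugated with the triple bond. The forecaster reasoned that the ester's weak inductive pull would have faded by C8, and that the acetal carbon would pull about as mildly from one methylene away. The forecaster expected the alkyne to stay essentially unactivated in both members. The forecaster thought the nearby acetal oxygens might stabilise the transition state marginally more. The forecaster expected the two barriers to come out effectively equal, with that of the 1,3-dioxolan-2-yl member very slightly lower.

Now the energies. The level is ωB97M-V/def2-TZVP//B3LYP-D3(BJ)/def2-SVP in the gas phase, the energies are given in electronic energy and a barrier is counted from the separated molecules, unless something else is named. The blind forecast that the two barriers would come out about the same does not hold: the barrier in electronic energy above the separated molecules at ωB97M-V/def2-TZVP//B3LYP-D3(BJ)/def2-SVP in the gas phase for the 1,3-dioxolan-2-yl member, 11.9 kcal/mol, is higher than that for the (methoxycarbonyl)methyl member, 10.4 kcal/mol. On the size of the gap, the blind forecast of 0.4 kcal/mol for the gap between the two barriers in electronic energy above the separated molecules at ωB97M-V/def2-TZVP//B3LYP-D3(BJ)/def2-SVP in the gas phase came out 1.1 kcal/mol too small. From one member to the other, the barrier in electronic energy above the separated molecules at ωB97M-V/def2-TZVP//B3LYP-D3(BJ)/def2-SVP in the gas phase of the 1,3-dioxolan-2-yl member lies 1.5 kcal/mol above that of the (methoxycarbonyl)methyl member.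

Next, the transition states themselves. The changed group hangs off the methylene on C8. The bond to ask about is O7-C8, and then C9-C6, along with the charges on the atoms they join. The charges are IAO charges and the bond orders are of Wiberg's kind, in the IAO basis, at B3LYP-D3(BJ)/def2-SVP. Across the pair, the two members are about the same in the C9-C6 distance, the O7-C8 distance, the charge on C9, the charge on O7, the charge on C6 and the charge on C8, all at the transition state. As for the position along the path, the transition state is early in both members.

The step ends at the bicyclic product, drawn for the ester side as `COC(=O)CC[C:8]1=[CH:6][C@H:9]2CCC[N:4]2[O:7]1`, whose new ring holds O7, N4, C9, C6 and C8, with C6-C8 as a double bond. For the two products, the reaction energy in electronic energy between the separate, relaxed molecules of the two sides at ωB97M-V/def2-TZVP//B3LYP-D3(BJ)/def2-SVP in the gas phase for the 1,3-dioxolan-2-yl member, -51.0 kcal/mol, is higher than that for the (methoxycarbonyl)methyl member, -52.6 kcal/mol.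

One pair of barriers remains: the barrier in electronic energy above the separated molecules at B3LYP-D3(BJ)/def2-SVP in the gas phase for the (methoxycarbonyl)methyl member, 3.9 kcal/mol, is lower than that for the 1,3-dioxolan-2-yl member, 5.8 kcal/mol.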